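What can be read off the drawing alone? The reactant `[OH:5][N:3]=[C:1]1CO[CH2:9]1` is a four-membered ring holding one oxygen. C1 is a ring carbon and carries, outside the ring, a double bond to N3. N3 is bonded to O5, and O5 bears H5. Next to C1 in the ring stands C9, a methylene carbon bonded to the ring oxygen, and H9 is one of its hydrogens. The products are `[H][H]` and `O=NC1=COC1`.

Which bonds have to change? C9-H9 breaks and O5-H5 breaks. H5-H9 forms. In the drawn structures C1-C9 rises to a double bond, N3-C1 drops to a single bond and O5-N3 rises to a double bond. The reacting atoms C9, C1, N3, O5, H5 and H9 form a ring of six atoms at the transition state.

What would one expect without a number? The forecaster pictured all bond changes passing through one saddle point, and it expected no intermediate on the way. The forecaster reasoned that two strong bonds to hydrogen are given up and that the unsaturated four-membered product should be costly, so it expected a demanding climb. The forecaster thought of H5 as protic and of H9 as hydridic. It reasoned that H9 would move toward H5, so that C9-H9 should change before O5-H5. The forecaster judged the step to run against the energy, so it expected a transition state close to the products in character.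

Before any energy can be weighed, the convention has to be known: energies are given in electronic energy at B3LYP-D3(BJ)/def2-SVP in the gas phase, unless something else is named, and a barrier is counted from the minimum at the reactant end of the path. Bond orders will appear as well, and their meaning must be fixed: the charges are IAO charges and the bond orders are of Wiberg's kind, in the IAO basis.

Where do the two hydrogens stand at the opening of the stretch, and what has been paid there? The calculation gives this for the three bonds to hydrogen: 2% into the stretch of the path in which the bonds change, the electronic energy at B3LYP-D3(BJ)/def2-SVP in the gas phase stands at 19.8 kcal/mol above the minimum at the reactant end of the path; H5-H9 is 1.53 Å long (bond order 0.04), C9-H9 is 1.23 Å long (0.85), O5-H5 is 0.99 Å long (0.82).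

How high is the top? At the saddle point the calculation gives a barrier of 59.6 kcal/mol in electronic energy above the minimum at the reactant end of the path at B3LYP-D3(BJ)/def2-SVP in the gas phase. A single-point energy on the same geometry gives a barrier of 67.8 kcal/mol in electronic energy above the minimum at the reactant end of the path at ωB97M-V/def2-TZVP//B3LYP-D3(BJ)/def2-SVP in the gas phase. On the height, the blind forecast of 72.0 kcal/mol for the barrier in electronic energy above the minimum at the reactant end of the path at B3LYP-D3(BJ)/def2-SVP in the gas phase came out 12.4 kcal/mol too high.

Where on the path is that top? According to the calculation, the transition state lies at 48% of the stretch of the path in which the bonds change. On its character, the blind forecast that the transition state would be late holds: judged by how far the bond changes have come, the transition state is late.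

Do the bonds to hydrogen go in a sequence? The calculation locates each one: C9-H9 is half changed at 33% of the stretch of the path in which the bonds change; O5-H5 is half changed at 40% of that stretch. For the new bond, H5-H9 is half changed at 42% of that stretch. On the sequence, the blind forecast that C9-H9 would change before O5-H5 along the path has the numbers leaning for it: they put C9-H9 ahead, though not by enough on every measure for a firm call. On the number of stages, the forecast that the path would run in one stage holds: along the path the bonds change in one stage.

What remains to look at is the product end: how far H9 stands from C9, how far H5 stands from O5, and what the energy is there. The calculation gives the answer near the close of the stretch: 97% into the stretch of the path in which the bonds change, the electronic energy at B3LYP-D3(BJ)/def2-SVP in the gas phase stands at 49.9 kcal/mol above the minimum at the reactant end of the path; H5-H9 is 0.79 Å long (bond order 0.91), C9-H9 is 2.34 Å long (0.03), O5-H5 is 1.85 Å long (0.07).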